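`CC(C)/[CH:1]=[S+:6]/[O-:8].C1CC1[CH:5]=[CH2:4]>>CC(C)[C@@H:1]1[S:6][O:8][CH2:4][C@H:5]1C1CC1`

`CC(C)/[CH:1]=[S+:6]/[O-:8].CN(C)C(=O)[CH:5]=[CH2:4]>>CC(C)[C@@H:1]1[S:6][O:8][CH2:4][C@H:5]1C(=O)N(C)C`

Each of the two reactions drawn here, read from left to right, is a 1,3-dipolar cycloaddition of a sulfine (a thiocarbonyl oxide) to an alkene.

The single change between the two structures lies on C5 of the alkene: the cyclopropyl member has a cyclopropyl ring there, and the dimethylcarbamoyl member has a dimethylcarbamoyl group, attached through its carbonyl carbon. The sulfine is the same molecule in both reactions. Its chain of three atoms runs from C1, which bears one hydrogen and an isopropyl group, through S6, with the formal positive charge, to O8, with the formal negative charge. C1 and S6 are joined by a double bond as drawn. In each alkene, C5 is the substituted carbon and C4 the methylene end, and the two are joined by a double bond. The same changes take place in both members. Two bonds form: C1-C5 joins the sulfine carbon to the substituted alkene carbon, and O8-C4 joins the sulfine oxygen to the methylene end. C1-S6 drops to a single bond, and C5-C4 drops to a single bond. C5 is an atom of the new bond C1-C5, so the changed group sits on a reacting atom. Each product is a saturated five-membered ring of C1, S6, O8, C4 and C5, with S6 and O8 uncharged as drawn, the isopropyl group on C1 and the changed group on C5.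

Gaps of 1.0 kcal/mol or less are left uncalled; all barriers here are electronic energies in the gas phase; for either member a barrier is the height above the separated molecules; the energies at both levels rest on the geometries optimised at B3LYP-D3(BJ)/def2-SVP. The members are compared by their exo transition states, and the endo ones are left out.

The cyclopropyl member comes to a barrier of 12.2 kcal/mol at B3LYP-D3(BJ)/def2-SVP, the dimethylcarbamoyl member to one of 5.6 kcal/mol; the dimethylcarbamoyl member's is the lower by 6.6 kcal/mol.

At ωB97M-V/def2-TZVP the barrier is 23.4 kcal/mol for the cyclopropyl member and 17.8 kcal/mol for the dimethylcarbamoyl member; between the two lies a gap of 5.6 kcal/mol, the dimethylcarbamoyl member being the lower.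

Going from B3LYP-D3(BJ)/def2-SVP to ωB97M-V/def2-TZVP, the barrier of the cyclopropyl member moves by +11.2 kcal/mol, that of the dimethylcarbamoyl member by +12.2 kcal/mol: the gap (the dimethylcarbamoyl member's barrier less the cyclopropyl member's) goes from -6.6 kcal/mol to -5.6 kcal/mol and so moves by 1.0 kcal/mol.

Over 436 counted pairs, made of 356 reactions of this class, a barrier's move has a median size of 11.6 kcal/mol, a gap's move one of 0.7 kcal/mol, and eight of ten gaps move by no more than 1.1 kcal/mol; the order that is called at B3LYP-D3(BJ)/def2-SVP, in 297 pairs, stands at ωB97M-V/def2-TZVP in 249, is turned round in none and is too close to call in 48; this pair is among those counted.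

If a further pair of this class is in question, the gap at B3LYP-D3(BJ)/def2-SVP stands for the gap at ωB97M-V/def2-TZVP, give or take 1.1 kcal/mol in eight cases of ten; the barriers themselves move at least twice as far: 11.6 kcal/mol in the median against 0.7 kcal/mol; the 1.1 kcal/mol comes from the spread of the gaps' moves and says nothing of the error of either level.

Worked on this pair: a move of 1.0 kcal/mol, within the allowance of 1.1 kcal/mol; the pair's order holds: the dimethylcarbamoyl member has the lower barrier at B3LYP-D3(BJ)/def2-SVP and at ωB97M-V/def2-TZVP.

How often such an estimate holds was counted on some computed cases of the class; for further cases it may hold less often.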